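A: The forecaster thought first of the carbanionic carbon beside the sulfur.

B: In which step?

A: This one: `CC[S@@+:1]([CH2:4][CH3:9])[CH-:7]c1ccc([N+](=O)[O-])cc1>>[CH2:9]=[CH2:4].CC[S:1][CH2:7]c1ccc([N+](=O)[O-])cc1`. As drawn, from left to right, this step is an alpha',beta elimination of a free sulfonium ylide over five centres, the ylide carbon taking the beta hydrogen, giving an alkene and a sulfide.

B: Read me the atoms.

A: S1 carries an ethyl group, the ethyl group made of C4 and C9, and the carbon C7, which bears the nitrophenyl ring. C9 is the methyl end of its ethyl group and holds H9.

B: Which bonds must change?

A: H9-C7 forms, H9-C9 breaks and C4-S1 breaks. C9-C4 rises to a double bond.

B: And that first thought on C7?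

A: The forecaster reasoned that C7 would act as an internal base on H9. The forecaster pictured the hydrogen transfer and the sulfur cleavage as coupled in one motion.

B: What part did the ring on C7 play in that reasoning?

A: The forecaster argued that the nitrophenyl group would spread the charge of C7 into the ring. That should make the ylide a weaker base. The hydrogen transfer should then cost more, and the forecaster reasoned that this would push the transition state toward advanced hydrogen transfer.

B: Did anything pull the other way?

A: The forecaster thought that going from a charge-separated molecule to two neutral ones should release much energy. That release would favour an early transition state.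

B: How were the two weighed?

A: The forecaster judged that the two effects would roughly balance, and that the transition state would be central.

B: What geometry went with that?

A: The forecaster assumed that C4-S1 would be stretched and still partly bonded. H9 should stand between C9 and C7, with H9-C7 still long.

B: And the height of the climb?

A: The forecaster reasoned that a weakly basic ylide should face a demanding barrier.

B: Now the calculation. Begin with the sulfur bond.

A: The reactant has C4-S1 at 1.87 Å at the reactant end of the path, and the optimised saddle structure has C4-S1 at 2.48 Å at the transition state. The forecast of 2.30 Å for C4-S1 turned out 0.18 Å too short.

B: Where is the hydrogen?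

A: It starts from H9-C9 at 1.10 Å at the reactant end of the path. In the saddle structure the calculation places it with H9-C9 at 1.26 Å at the transition state on one side and H9-C7 at 1.58 Å on the other. The forecast of 1.35 Å for H9-C7 turned out 0.23 Å too short.

B: What is the torsion across the two carbons?

A: The structure has an angle H9-C9-C4-S1 of 2° at the transition state.

B: And the bonding at that point?

A: By bond order is meant the Wiberg bond order in the IAO basis, by charge the IAO charge, at B3LYP-D3(BJ)/def2-SVP. The structure carries a C4-S1 bond order of 0.35 at the transition state, an H9-C9 bond order of 0.61 and an H9-C7 bond order of 0.31, and the carbon pair shows a C9-C4 bond order of 1.34.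

B: How far has each bond come?

A: C4-S1 has made 59% of its change in bond order. H9-C9 has made 36% of its change in bond order. H9-C7 has made 33% of its change in bond order. On average the three forming and breaking bonds stand at 43% of their change in bond order. The blind forecast that the transition state would be central holds: this is a central transition state. Along the path the bonds change in one stage.

B: Where does the charge go?

A: The path opens with S1 with a charge of 0.72 e at the reactant end of the path and C7 with a charge of -0.56 e. The saddle structure has S1 with a charge of 0.36 e at the transition state and C7 with a charge of -0.40 e.

B: Then the energies.

A: Unless something else is named, an energy here is an electronic energy at ωB97M-V/def2-TZVP on geometries from B3LYP-D3(BJ)/def2-SVP in the gas phase and a barrier is counted from the reactant at its lowest located minimum. For the whole step the calculation has a reaction energy of -15.1 kcal/mol between the separate, relaxed molecules of the two sides, in electronic energy at ωB97M-V/def2-TZVP//B3LYP-D3(BJ)/def2-SVP in the gas phase.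

B: And how high is the climb?

A: Keeping the structures of the saddle point and of the minima on both sides as B3LYP-D3(BJ)/def2-SVP gave them, the barrier in electronic energy above the reactant at its lowest located minimum in the gas phase is 16.6 kcal/mol at B3LYP-D3(BJ)/def2-SVP, 19.0 kcal/mol at PBE0-D3(BJ)/def2-SVP, 22.7 kcal/mol at PBE0-D3(BJ)/def2-TZVP, 21.7 kcal/mol at ωB97X-D/def2-SVP and 26.0 kcal/mol at ωB97M-V/def2-TZVP. The blind forecast of 27.0 kcal/mol for the barrier in electronic energy above the reactant at its lowest located minimum at ωB97M-V/def2-TZVP//B3LYP-D3(BJ)/def2-SVP in the gas phase turned out 1.0 kcal/mol too high, which counts as a hit.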